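In `C[C@H:2]1[O:1][C:8](=O)[CH2:9][CH:3]=[C:5]1c1ccccc1F>>C/[CH:2]=[C:5](\c1ccccc1F)[CH:3]=[CH2:9].O=[C:8]=[O:1]` the bonds that have to be broken are C9-C8 and C2-O1, and those that have to be made are the double bonds C9-C3, C5-C2 and O1-C8, while the double bond C3-C5 gives way to a single one. As drawn, from left to right, this step is a retro-hetero-Diels-Alder loss of carbon dioxide from a 3,6-dihydro-2-pyranone to a diene. The reactant `C[C@H:2]1[O:1][C:8](=O)[CH2:9][CH:3]=[C:5]1c1ccccc1F` is a six-membered ring of five carbons and one oxygen, and its atoms run C2, O1, C8, C9, C3, C5 around the ring. C8 is the carbonyl carbon of a ring ester: it carries an oxygen outside the ring by a double bond and is joined by single bonds to the ring oxygen O1 and to C9. C9 is a methylene group between C8 and C3. C3 bears one hydrogen and is doubly bonded to C5, which bears no hydrogen and carries an ortho-fluorophenyl group. C2 stands between C5 and O1; it bears a methyl group and one hydrogen, and it is the one stereocentre of the molecule as drawn. Each of the six ring bonds is among those that change, and no hydrogen changes its atom. Breaking C9-C8 and C2-O1 opens the ring at two places and separates C8 and its two oxygens from the chain of four carbons C2, C5, C3 and C9. The diene `[CH2:9]=[CH:3]/[C:5](=[CH:2]/C)c1ccccc1F` has a terminal methylene group at C9 and double bonds at C9-C3 and C5-C2, with the methyl group and the aryl ring cis across C5-C2; C2 is no longer a stereocentre. The other product is `O=[C:8]=[O:1]`, in which C8 bears both oxygens by double bonds. B3LYP-D3(BJ)/def2-SVP, gas phase, for energies, geometries and harmonic frequencies alike; in this class one molecule passes through the saddle point, and both barriers count from the reactant at its lowest located minimum. The energy that vibrations keep at absolute zero, the zero-point energy, differs between starting point and saddle point: that difference is added. 35.9 kcal/mol in electronic energy, 33.2 kcal/mol with zero-point energy: a correction of -2.7 kcal/mol. Four in five of 491 counted reactions of the class show a correction from -2.8 kcal/mol to -2.1 kcal/mol, median -2.5 kcal/mol. What to try on a further reaction of the class: take off 2.5 kcal/mol, allow a margin of 0.4 kcal/mol; at least four cases in five stayed inside that. What the median correction gives here, 33.4 kcal/mol, misses the computed 33.2 kcal/mol by 0.2 kcal/mol: inside the margin.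

How often such an estimate holds was counted on some computed cases of the class; for further cases it may hold less often.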